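`C=[C:9](C)[CH:6](O)[C-:8]=[NH2+:3]`

Here you have C8-C9 to make and C9-C6 to break: `C=[C:9](C)[CH:6](O)[C-:8]=[NH2+:3]>>C=[C:9](C)/[C:8]([NH2:3])=[CH:6]/O`. Sorted by what happens to the bonds, this step stands with steps that start from one molecule, from a public data set, recomputed at one level, in which likewise a carbon-carbon bond forms, a carbon-carbon bond breaks, a carbon-carbon single bond becomes a double bond and a carbon-nitrogen double bond becomes a single bond. The sorting looks at the changing bonds and at which of them share an atom, at nothing beyond in the molecule; the members hold up to 9 non-hydrogen atoms. What are you looking at on the reactant side? It is an open chain with seven non-hydrogen atoms and no ring. Start at C6, which carries one hydrogen and a hydroxyl group and is bonded to both C8 and C9. What sits on C9? It bears a methyl group and a methylene end, and that end is held by a carbon-carbon double bond. And C8? It carries a formal negative charge and no hydrogen, and it is double-bonded to N3. N3 bears two hydrogens and a formal positive charge, which makes the molecule neutral overall, with its two opposite charges on neighbouring atoms. What else has to change? In the same step, C8-N3 drops to a single bond and C8-C6 rises to a double bond. What do the reacting atoms form at the saddle point? C6, C8 and C9 form a three-membered ring there, and N3 lies outside it. What is new in the product? C8 now bears C9 and an amino group, C6 keeps its hydrogen and hydroxyl group across the new double bond to C8, and both formal charges are gone. The two barriers told here count from the minimum at the reactant end of the path; in this class one molecule passes through the saddle point; all at B3LYP-D3(BJ)/def2-SVP, geometries and harmonic frequencies too, as an ideal gas at 298.15 K and 1 atm. The Gibbs free energy of activation is the electronic barrier plus the changes in zero-point energy and thermal enthalpy, plus the entropy term, which is minus the temperature times the change in entropy. This step's barrier: 28.7 kcal/mol in electronic energy, 26.8 kcal/mol in free energy; the correction is -1.9 kcal/mol. In the 114 steps counted for this class the median correction is -1.3 kcal/mol, four in five from -2.2 kcal/mol to -0.5 kcal/mol; this step's correction lies inside that range. With only the electronic barrier of a further step in hand: take off 1.3 kcal/mol, keep 0.9 kcal/mol as margin; at least four of five counted steps lay inside. For this step the median correction gives 27.4 kcal/mol, the computed barrier 26.8 kcal/mol: a gap of 0.6 kcal/mol, inside the margin.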